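Groups first, in `C/[N:6]=[CH:7]/[CH2:9][C:1]#N>>C[N:6]([C:1]#N)[CH:7]=[CH2:9]`. On the left, N6 carries a methyl group and a double bond to C7. C7 has one hydrogen and is joined to C9, a methylene carbon, and C9 holds the cyano group through C1. On the right, N6 carries three groups: the same methyl, the cyano group through C1, and a vinyl group built from C7 and C9. The methyl group stays on N6 across the arrow, and the triple bond of the cyano group stays as drawn. What changes is the place of the cyano group, which has gone from carbon to nitrogen across the chain N6, C7, C9.

Bond by bond: N6-C1 forms and C9-C1 breaks. C9-C7 rises to a double bond and C7-N6 drops to a single bond. At the saddle point the reacting atoms N6, C7, C9 and C1 form a ring of four atoms.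

The saddle point and the minima on both sides were optimised at B3LYP-D3(BJ)/def2-SVP, and every other level for this step is a single point on those structures. Open questions for this one step: How high is the barrier at the geometry's own level? What does each single point give for it? What energy separates the two ends of the path at each level? How far does each barrier stand from the geometry's own number?

What follows is electronic energy at B3LYP-D3(BJ)/def2-SVP in the gas phase wherever nothing else is named, with each barrier counted from the minimum at the reactant end of the path. The calculation puts this step at a barrier of 64.4 kcal/mol in electronic energy above the minimum at the reactant end of the path at B3LYP-D3(BJ)/def2-SVP in the gas phase. The single points start with a barrier of 65.1 kcal/mol in electronic energy above the minimum at the reactant end of the path at B3LYP/def2-SVP//B3LYP-D3(BJ)/def2-SVP in the gas phase. Next comes a barrier of 68.0 kcal/mol in electronic energy above the minimum at the reactant end of the path at M06-2X/def2-TZVP//B3LYP-D3(BJ)/def2-SVP in the gas phase. The third single point yields a barrier of 68.1 kcal/mol in electronic energy above the minimum at the reactant end of the path at ωB97M-V/def2-TZVP//B3LYP-D3(BJ)/def2-SVP in the gas phase.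

Now the reaction energies. The optimised minima yield a reaction energy in electronic energy between the minima at the two ends of the path at B3LYP-D3(BJ)/def2-SVP in the gas phase that comes to 6.1 kcal/mol. The first single point has a reaction energy in electronic energy between the minima at the two ends of the path at B3LYP/def2-SVP//B3LYP-D3(BJ)/def2-SVP in the gas phase that comes to 6.9 kcal/mol. Next comes a reaction energy in electronic energy between the minima at the two ends of the path at M06-2X/def2-TZVP//B3LYP-D3(BJ)/def2-SVP in the gas phase that comes to 7.1 kcal/mol. The third gives a reaction energy in electronic energy between the minima at the two ends of the path at ωB97M-V/def2-TZVP//B3LYP-D3(BJ)/def2-SVP in the gas phase that comes to 8.8 kcal/mol.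

Now the shifts of the barrier, level by level, in the same order. To begin, going from B3LYP-D3(BJ)/def2-SVP to B3LYP/def2-SVP//B3LYP-D3(BJ)/def2-SVP, in electronic energy in the gas phase, moves the barrier, counted from the minimum at the reactant end of the path, by 0.7 kcal/mol, which counts as about the same. Next, going from B3LYP-D3(BJ)/def2-SVP to M06-2X/def2-TZVP//B3LYP-D3(BJ)/def2-SVP, in electronic energy in the gas phase, raises the barrier, counted from the minimum at the reactant end of the path, by 3.7 kcal/mol. Finally, going from B3LYP-D3(BJ)/def2-SVP to ωB97M-V/def2-TZVP//B3LYP-D3(BJ)/def2-SVP, in electronic energy in the gas phase, raises the barrier, counted from the minimum at the reactant end of the path, by 3.8 kcal/mol.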